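The step is drawn as `CS[C:7](=[S:3])[O:9][c:8]1ccccc1F>>CS[C:7]([S:3][c:8]1ccccc1F)=[O:9]`. On the left, C7 bears a methylthio group, a double bond to S3 and a single bond to O9. O9 links C7 to C8, a carbon of a benzene ring. The ring carbon next to C8 carries a fluorine atom.

Which bonds have to change to reach the right-hand side? C8-O9 breaks and C8-S3 forms, which moves the ring from oxygen to sulfur. In the same step, O9-C7 rises to a double bond and C7-S3 drops to a single bond. The methylthio group stays on C7 and the fluorine atom stays on its ring carbon. The step drawn here, read from left to right, is a 1,3 shift of an aryl group from oxygen to sulfur in O-aryl thiono compounds.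

How high is the saddle point between these two structures, and how far does that number differ from level to level? The saddle point and the minima on both sides were optimised at B3LYP-D3(BJ)/def2-SVP. Every other level here is a single point on those geometries. For the numbers that come next, the level is B3LYP-D3(BJ)/def2-SVP in the gas phase, the energies are given in electronic energy and a barrier is counted from the reactant at its lowest located minimum, unless something else is named.

The calculation finds a barrier of 40.3 kcal/mol in electronic energy above the reactant at its lowest located minimum at B3LYP-D3(BJ)/def2-SVP in the gas phase. What do the other levels give for the same saddle point? Changing the basis set brings a barrier of 39.5 kcal/mol in electronic energy above the reactant at its lowest located minimum at B3LYP-D3(BJ)/6-31G(d)//B3LYP-D3(BJ)/def2-SVP in the gas phase. With another functional in place comes a barrier of 43.8 kcal/mol in electronic energy above the reactant at its lowest located minimum at M06-2X/6-311+G(d,p)//B3LYP-D3(BJ)/def2-SVP in the gas phase. The third single point yields a barrier of 41.9 kcal/mol in electronic energy above the reactant at its lowest located minimum at ωB97X-D/6-311+G(d,p)//B3LYP-D3(BJ)/def2-SVP in the gas phase. The fourth yields a barrier of 41.8 kcal/mol in electronic energy above the reactant at its lowest located minimum at ωB97M-V/def2-TZVP//B3LYP-D3(BJ)/def2-SVP in the gas phase.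

Where does the product lie against the reactant at each of these levels? The opening value is a reaction energy of -15.1 kcal/mol in electronic energy between the reactant and the product, each at its lowest located minimum at B3LYP-D3(BJ)/def2-SVP in the gas phase. Next comes a reaction energy of -15.1 kcal/mol in electronic energy between the reactant and the product, each at its lowest located minimum at B3LYP-D3(BJ)/6-31G(d)//B3LYP-D3(BJ)/def2-SVP in the gas phase. The third entry is a reaction energy of -15.3 kcal/mol in electronic energy between the reactant and the product, each at its lowest located minimum at M06-2X/6-311+G(d,p)//B3LYP-D3(BJ)/def2-SVP in the gas phase. After it stands a reaction energy of -16.6 kcal/mol in electronic energy between the reactant and the product, each at its lowest located minimum at ωB97X-D/6-311+G(d,p)//B3LYP-D3(BJ)/def2-SVP in the gas phase. The series closes with a reaction energy of -16.6 kcal/mol in electronic energy between the reactant and the product, each at its lowest located minimum at ωB97M-V/def2-TZVP//B3LYP-D3(BJ)/def2-SVP in the gas phase.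

What separates each barrier from the one at the geometry's own level? Start with the change of basis set alone: set against B3LYP-D3(BJ)/def2-SVP, B3LYP-D3(BJ)/6-31G(d)//B3LYP-D3(BJ)/def2-SVP moves the barrier, counted from the reactant at its lowest located minimum, by 0.8 kcal/mol: the two values count as about the same; both barriers are in electronic energy in the gas phase. Two levels that share a basis set come next. For the first of them, set against B3LYP-D3(BJ)/def2-SVP, M06-2X/6-311+G(d,p)//B3LYP-D3(BJ)/def2-SVP raises the barrier, counted from the reactant at its lowest located minimum, by 3.5 kcal/mol; both barriers are in electronic energy in the gas phase. For the second, set against B3LYP-D3(BJ)/def2-SVP, ωB97X-D/6-311+G(d,p)//B3LYP-D3(BJ)/def2-SVP raises the barrier, counted from the reactant at its lowest located minimum, by 1.6 kcal/mol; both barriers are in electronic energy in the gas phase. One level remains, with a basis set of its own: set against B3LYP-D3(BJ)/def2-SVP, ωB97M-V/def2-TZVP//B3LYP-D3(BJ)/def2-SVP raises the barrier, counted from the reactant at its lowest located minimum, by 1.5 kcal/mol; both barriers are in electronic energy in the gas phase.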